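The question is what barrier each of the two orientations has when `CC(C)/[CH:9]=[S+:5]/[O-:8]` adds across the triple bond of `[CH:3]#[C:7]C(F)(F)F`, and how the two compare.

Begin with the structures as drawn. C9 carries the isopropyl group and one hydrogen, and a double bond joins it to S5. S5 bears the formal positive charge and a single bond to O8, which bears the formal negative charge. C9 and O8 are the two ends of a three-atom unit with S5 in the middle. In the alkyne, C7 carries the trifluoromethyl group, C3 carries one hydrogen, and a triple bond joins them.

Two orientations are open, and they differ in which alkyne carbon meets which end. The substituted carbon at carbon path is `CC(C)/[CH:9]=[S+:5]/[O-:8].FC(F)(F)[C:7]#[CH:3]>>CC(C)[C@H:9]1[S:5][O:8][CH:3]=[C:7]1C(F)(F)F`: C9-C7 and O8-C3 form, giving `CC(C)[C@H]1SOC=C1C(F)(F)F`. The substituted carbon at oxygen path is `CC(C)/[CH:9]=[S+:5]/[O-:8].FC(F)(F)[C:7]#[CH:3]>>CC(C)[C@H:9]1[S:5][O:8][C:7](C(F)(F)F)=[CH:3]1`: C9-C3 and O8-C7 form, giving `CC(C)[C@@H:9]1[CH:3]=[C:7](C(F)(F)F)[O:8][S:5]1`. On both paths C9-S5 drops to a single bond and C7-C3 drops to a double bond. Both products hold a ring of five atoms: C9, S5, O8, C3 and C7.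

The forecaster reasoned that the vacant orbital of the alkyne would weigh most on C3 and that the highest occupied orbital of the other partner would sit mainly on C9. The main bonding interaction should then be the one between C9 and C3. The forecaster reasoned that C7 would readily take the oxygen. The isopropyl and trifluoromethyl groups would be forced toward each other as C9-C7 forms. The forecaster expected that the path forming C9-C3 and O8-C7 would have the lower barrier, and that the gap would be clear but moderate.

Energies are given in electronic energy at ωB97M-V/def2-TZVP//B3LYP-D3(BJ)/def2-SVP in the gas phase, unless something else is named, and a barrier is counted from the separated molecules. Concerning the order of the two barriers, the blind forecast that the substituted carbon at oxygen path would have the lower barrier does not hold: the barrier in electronic energy above the separated molecules at ωB97M-V/def2-TZVP//B3LYP-D3(BJ)/def2-SVP in the gas phase on the substituted carbon at carbon path, 16.2 kcal/mol, is lower than that on the substituted carbon at oxygen path, 19.2 kcal/mol. The blind forecast of 3.0 kcal/mol for the gap by which the substituted carbon at oxygen path would lie below the other, both barriers taken in electronic energy above the separated molecules at ωB97M-V/def2-TZVP//B3LYP-D3(BJ)/def2-SVP in the gas phase, came out 6.0 kcal/mol too large.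

The substituted carbon at carbon path is favoured over the substituted carbon at oxygen path, of the paths computed, and the barrier in electronic energy above the separated molecules at ωB97M-V/def2-TZVP//B3LYP-D3(BJ)/def2-SVP in the gas phase of the substituted carbon at oxygen path lies 3.0 kcal/mol above that of the substituted carbon at carbon path.

Now the two transition states. At each one the reacting atoms form a ring of five atoms. By bond order is meant the Wiberg bond order in the IAO basis, by charge the IAO charge, at B3LYP-D3(BJ)/def2-SVP. The transition state is early in both paths. The two paths are about the same in the mean share of their change in bond order that the two forming bonds have made, the charge on C9 and the charge on O8, all at the transition state.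

The paths part in the evenness of the two forming bonds: the synchronicity at the transition state of the substituted carbon at oxygen path, 0.88, is smaller than that at the transition state of the substituted carbon at carbon path, 0.96. At the transition state of the substituted carbon at carbon path, O8-C3 and C9-C7 are about equally far along.

The alkyne carbons give the next contrast. On the substituted carbon at carbon path the calculation places -0.18 e on C7 at the transition state of the substituted carbon at carbon path and -0.06 e on C3. On the substituted carbon at oxygen path it places -0.21 e on C3 at the transition state of the substituted carbon at oxygen path and -0.02 e on C7.

Turning to the two products, the reaction energy in electronic energy between the separate, relaxed molecules of the two sides at ωB97M-V/def2-TZVP//B3LYP-D3(BJ)/def2-SVP in the gas phase on the substituted carbon at carbon path, -61.2 kcal/mol, is lower than that on the substituted carbon at oxygen path, -57.6 kcal/mol.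

The last comparison takes up the two barriers once more: the barrier in electronic energy above the separated molecules at B3LYP-D3(BJ)/def2-SVP in the gas phase on the substituted carbon at carbon path, 5.0 kcal/mol, is lower than that on the substituted carbon at oxygen path, 9.2 kcal/mol.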